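What happens at the reacting atoms of `C/[CH:3]=[NH+:2]\[C-:5](C)O.O[CH2:1]O>>C[CH2:3][NH:2][C:5](C)(O)[CH:1](O)O`, and what margin do I keep on the barrier of a further step of its kind?

Let us begin with what sits on those atoms as drawn. In the charged molecule, C3 carries a methyl group and one hydrogen, and it is joined to N2 by a double bond. N2 carries one hydrogen and the positive formal charge, and it is also joined to C5. C5 carries a methyl group, a hydroxyl group and the negative formal charge. In the other molecule, C1 carries two hydroxyl groups and two hydrogens, and one of those hydrogens is H1.

What changes in this step is this: a carbon-carbon bond forms, a carbon-hydrogen bond forms, a carbon-hydrogen bond breaks and a carbon-nitrogen double bond becomes a single bond; the class of this step holds steps that start from two molecules, taken from a public data set and computed anew, that share one pattern of such changes with it.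

The class takes in which changing bonds share an atom and leaves out all else in a structure; in size the members go up to 10 non-hydrogen atoms.

Now for the step itself. Two bonds form and one breaks. C5-C1 forms and joins the two molecules into one. C1-H1 breaks, and C3-H1 forms in the same step, taking H1 from one carbon to another.

The product, `C[CH2:3][NH:2][C:5](C)(O)[CH:1](O)O`, is drawn with formal charges on none of its atoms. C5 now bears C1 as its new partner, beside its methyl group, its hydroxyl group and N2. C1 bears C5, two hydroxyl groups and one hydrogen. C3 bears two hydrogens, the former H1 among them, and N2 is now a neutral nitrogen with single bonds to C3 and C5.

One level throughout, B3LYP-D3(BJ)/def2-SVP, gas phase, geometries and harmonic frequencies included; in this class two molecules meet at the saddle point; each barrier is taken from the separated molecules.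

A barrier with zero-point energy is the electronic barrier plus the change in the energy that vibrations retain at absolute zero.

This step's barrier is 16.7 kcal/mol in electronic energy and 15.9 kcal/mol with zero-point energy: a correction of -0.8 kcal/mol.

64 of this class's steps give a median correction of -0.9 kcal/mol; their middle four fifths span -1.6 kcal/mol to -0.2 kcal/mol; the step told here lies inside that range.

The rule to carry over: electronic barrier less 0.9 kcal/mol gives the barrier with zero-point energy, within 0.7 kcal/mol for at least four in five counted steps.

On this step the rule predicts 15.8 kcal/mol, the calculation finds 15.9 kcal/mol, 0.1 kcal/mol away, inside the margin.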